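The groups next to the metal open this answer, and the step reads as follows: `[Au+:1]<-1(<-[C]2N(C=CN2c2c(C)cccc2C)c2c(cccc2C)C)<-[C:3](CN[C:5]([C@@H]2CCN(C2)c2cccc(c2Cl)Cl)=[O:2])#[CH:4]1>>[Au:1](<-[C]1N(c2c(C)cccc2C)C=CN1c1c(C)cccc1C)/[CH:4]=[C:3]1/[O:2][C:5](=[NH+]C1)[C@H]1CN(CC1)c1c(c(Cl)ccc1)Cl`

At the start Au1 holds a dixylyl imidazolylidene carbene. The second group on Au1 is the terminal alkyne C3-C4, held side-on. Carbon C3 carries a methylene group, which leads through a nitrogen to the amide carbon C5, and O2 sits on C5 as the carbonyl oxygen. C5 also bears a pyrrolidine ring at one of its ring carbons, and the nitrogen of that ring carries a dichlorophenyl group. What happens here is the attack of an amide oxygen on an alkyne bound to gold. As the drawing has it, C3-O2 forms, and Au1-C3 breaks. The new ring holds O2, C3, the methylene carbon, the nitrogen and C5, and the end form has Au1 on C4 as a vinyl group. The source of both geometries and energies is a neural network potential named OrbMol v2. The whole bears one positive charge overall, and the counterion was left out.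

The forecaster saw the drawing, the kind of step, the method and a note on the starting form, but no number. The forecaster reasoned that cationic gold, held by a strongly donating but bulky carbene, pulled electron density out of the alkyne, which made C3 the site of attack as gold slipped toward C4, with O2 arriving anti to gold in an exo closure to a five-membered ring. The amide already held its oxygen on the side of the methylene group, and a modest rotation was thought enough to reach the attacking geometry. The forecaster counted the short tether and the bending of the alkyne as costs, set against a good nucleophile and a substituent at C5 able to carry the growing iminium-like charge. The dichlorophenyl pyrrolidine was judged too remote to act beyond weak induction and dispersion, and the xylyl groups were taken to point away from the approach of O2. The forecaster therefore judged the barrier low and the step clearly downhill, with a strong gold-vinyl sigma bond and a new carbon-oxygen bond replacing a pi complex, despite the charge left on the protonated oxazoline ring. An exothermic step and a strong electrophile led the forecaster to an early saddle point, with C3-O2 still well above its final length and Au1-C3 already stretched.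

What did the calculation find for the bonds that change? C3-O2 passes from 2.04 Å at the top to 1.47 Å at the finish. Au1-C3 goes from 2.26 Å through 2.63 Å at the top to 2.91 Å. Au1-C4 is 2.22 Å at the outset, 2.11 Å at the top and 2.04 Å at the finish. C4-C3 moves from 1.22 Å through 1.25 Å at the top to 1.31 Å, and O2-C5 moves from 1.22 Å through 1.24 Å at the top to 1.29 Å. OrbMol v2 was fitted to ωB97M-V/def2-TZVPD; a small network trained at that level on like steps corrected its electronic energies. The angle Au1-C4-C3 goes from 76° through 100° at the top to 119°. Numbers mean gas-phase electronic energy, counted from the first minimum. Crossing the top costs a barrier of 9.9 kcal/mol. The path started from one initial conformer. The second minimum sits 2.9 kcal/mol below the first, and the path carries a return barrier of 12.8 kcal/mol.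

How did the forecast fare on the energies? The guess for the barrier, 11.0 kcal/mol, proved 1.1 kcal/mol too high. The guess for end minus start, -14.0 kcal/mol, came out 11.1 kcal/mol too low. And how did it fare on the geometry? The guess of 2.05 Å for C3-O2 at the transition state was 0.01 Å too long. For Au1-C3 at the transition state the guess stood at 2.70 Å, 0.07 Å too long.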